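`[CH2:5]=[N+:1]=[N-:6].CO[C:7](C)=[CH2:4]>>CO[C@:7]1(C)[N:6]=[N:1][CH2:5][CH2:4]1`

`[CH2:5]=[N+:1]=[N-:6].C[C:7]([N+](=O)[O-])=[CH2:4]>>C[C@@:7]1([N+](=O)[O-])[N:6]=[N:1][CH2:5][CH2:4]1`

Each of the two reactions drawn here, read from left to right, is a 1,3-dipolar cycloaddition of a diazo compound to an alkene.

Both reactions start from the same diazomethane, with the chain C5, N1, N6, and both alkenes have a bare methylene end, C4, double-bonded to C7, which also carries a methyl group. Two bonds form in each: C5-C4 and N6-C7. C5-N1 drops to a single bond, and C4-C7 drops to a single bond. One group is changed, and it sits on C7, an atom that gains a bond. In the methoxy member C7 carries a methoxy group through its oxygen; in the nitro member C7 carries a nitro group through its nitrogen. Each product is a five-membered ring of C7, N6, N1, C5 and C4, with a nitrogen-nitrogen double bond between N6 and N1 and two methylene carbons, C5 and C4. C7 stands in that ring with its methyl and the changed group still on it.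

The zero of both barriers is the separated molecules; the geometries come from B3LYP-D3(BJ)/def2-SVP for both kinds of energy, the harmonic frequencies from the same level; no lower barrier is named where the two lie within 1.0 kcal/mol; all barriers here come from one level, B3LYP-D3(BJ)/def2-SVP, in the gas phase; a zero-point-corrected energy holds the electronic energy and the zero-point energy of the harmonic vibrations.

In electronic energy, the methoxy member has a barrier of 19.0 kcal/mol and the nitro member one of 5.6 kcal/mol, a gap of 13.4 kcal/mol with the nitro member as the lower.

In the zero-point-corrected energy the calculation gives 20.6 kcal/mol for the methoxy member and 7.7 kcal/mol for the nitro member, a gap of 12.9 kcal/mol with the nitro member as the lower.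

The change from electronic energy to the zero-point-corrected energy moves the methoxy member's barrier by +1.6 kcal/mol and the nitro member's by +2.1 kcal/mol; the gap, the nitro member's barrier less the methoxy member's, goes from -13.4 kcal/mol to -12.9 kcal/mol: a move of 0.5 kcal/mol.

Among 124 counted pairs that 143 reactions of the class form, a single barrier moves by a median of 1.9 kcal/mol, the gap of a pair by a median of 0.2 kcal/mol, signs left aside; eight of ten gaps stay within 0.3 kcal/mol; the order that is called in electronic energy, in 103 pairs, stands in the zero-point-corrected energy in 103, is turned round in none and is too close to call in none; this pair is one of those counted.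

If a further pair of this class is in question, carry the gap over from electronic energy to the zero-point-corrected energy unchanged and allow 0.3 kcal/mol, which covers eight cases of ten; a single barrier is another matter: its median move, 1.9 kcal/mol, is at least twice the gap's, 0.2 kcal/mol; how true the harmonic treatment is lies outside these numbers.

This pair's own move of the gap, 0.5 kcal/mol, lies beyond the 0.3 kcal/mol that covers eight cases of ten; the order of the two holds, with the nitro member the lower in electronic energy as in the zero-point-corrected energy.

How often such an estimate holds was counted on some computed cases of the class; for further cases it may hold less often.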